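Let us start with what the drawings give us. The diene is `Cl[C:2]1=[CH:7][CH:8]=[CH:5]C1`: a five-membered ring with chlorine on C2 and a methylene carbon between C2 and C5. Two aldehydes meet it. One is `c1coc([CH:1]=[O:9])n1`, with the oxazol-2-yl group on the carbonyl carbon C1; the other is `FC(F)[CH:1]=[O:9]`, with the difluoromethyl group on that same C1. The diene stays the same in both. We write the oxazol-2-yl case out in full: `Cl[C:2]1=[CH:7][CH:8]=[CH:5]C1.c1coc([CH:1]=[O:9])n1>>Cl[C@@:2]12C[C@@H:5]([CH:8]=[CH:7]1)[O:9][C@H:1]2c1ncco1`. Two bonds form, C2-C1 and C5-O9. C7-C8 rises to a double bond, and C2-C7, C5-C8 and C1-O9 drop to single bonds. The one change we have made sits directly on an atom that gains a bond.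

What would one expect from the structures alone? The forecaster reasoned that the diene would donate into the empty orbital of the carbonyl. Whatever lowers that orbital should then lower the barrier. The difluoromethyl group should pull electron density from C1 through the sigma framework and should give up no conjugation on the way to the transition state. The oxazol-2-yl group should withdraw as well, but the forecaster argued that its aldehyde would lose part of its ground-state conjugation as C1 pyramidalized. The forecaster expected the difluoromethyl member to have the lower barrier and guessed a definite gap.

Now the calculation, where energies are given in electronic energy at ωB97M-V/def2-TZVP//B3LYP-D3(BJ)/def2-SVP in the gas phase and a barrier is counted from the separated molecules, unless something else is named. On the ranking of the two members, the blind forecast that the difluoromethyl member would have the lower barrier holds: the barrier in electronic energy above the separated molecules at ωB97M-V/def2-TZVP//B3LYP-D3(BJ)/def2-SVP in the gas phase for the difluoromethyl member, 14.9 kcal/mol, is lower than that for the oxazol-2-yl member, 17.4 kcal/mol. The blind forecast of 2.5 kcal/mol for the gap by which the difluoromethyl member would lie below the other, both barriers taken in electronic energy above the separated molecules at ωB97M-V/def2-TZVP//B3LYP-D3(BJ)/def2-SVP in the gas phase, came out exactly right, which counts as a hit. Between the two members, the barrier in electronic energy above the separated molecules at ωB97M-V/def2-TZVP//B3LYP-D3(BJ)/def2-SVP in the gas phase of the oxazol-2-yl member lies 2.5 kcal/mol above that of the difluoromethyl member.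

We turn to the transition state of each member. The group stands on C1. The next bond to ask about is C2-C1. C2-C1 at the transition state of the difluoromethyl member, 1.99 Å, is shorter than that bond at the transition state of the oxazol-2-yl member, 2.05 Å. The other new bond is C5-O9, which closes on O9, the carbonyl partner of C1. At that bond, C5-O9 at the transition state of the difluoromethyl member, 2.08 Å, is longer than that bond at the transition state of the oxazol-2-yl member, 1.93 Å.

How far have the two forming bonds come? We count that in bond orders, and the bond orders are of Wiberg's kind, in the IAO basis, at B3LYP-D3(BJ)/def2-SVP. C2-C1 and C5-O9 are about equally far along at the transition state of the oxazol-2-yl member. For the evenness of the change in each member, the synchronicity at the transition state of the oxazol-2-yl member, 0.98, is larger than that at the transition state of the difluoromethyl member, 0.83. The two forming bonds have made 43% of their change in bond order on average at the transition state of the difluoromethyl member, and the two forming bonds have made 48% of their change in bond order on average at the transition state of the oxazol-2-yl member. On the position along the path, the transition state is central in both members.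

We look next at where the step ends. The reaction energy in electronic energy between the separate, relaxed molecules of the two sides at ωB97M-V/def2-TZVP//B3LYP-D3(BJ)/def2-SVP in the gas phase for the difluoromethyl member, -17.3 kcal/mol, is lower than that for the oxazol-2-yl member, -12.4 kcal/mol. One more comparison goes on the board: the barrier in electronic energy above the separated molecules at B3LYP-D3(BJ)/def2-SVP in the gas phase for the difluoromethyl member, 10.7 kcal/mol, is lower than that for the oxazol-2-yl member, 14.6 kcal/mol.

And the C2-C1 distance at the transition state, does it go along with the barrier in this pair?

In this pair the lower barrier in electronic energy above the separated molecules at ωB97M-V/def2-TZVP//B3LYP-D3(BJ)/def2-SVP in the gas phase goes with the shorter C2-C1 distance at the transition state.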